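A: At the reactant end of the path stands `Fc1c(F)c(F)c(-c2c[c:3]([O:5][CH2:1][CH:9]=[CH2:11])[cH:2][cH:10][cH:4]2)c(F)c1F`, an allyl aryl ether. C3 of the central six-membered ring carries O5, and O5 carries the allyl chain through C1. The chain runs on to C9, and its double bond lies between C9 and C11. C2 is the ring carbon next to C3 and bears a hydrogen. C10 and C4 follow it around the ring. The pentafluorophenyl ring hangs on the ring carbon beyond C4.

B: And the other end?

A: There stands `Fc1c(F)c(F)c(C2=C[C:3](=[O:5])[C@H:2]([CH2:11][CH:9]=[CH2:1])[CH:10]=[CH:4]2)c(F)c1F`, a ring ketone. O5 is now a carbonyl oxygen on C3, and C2 is a saturated carbon with one hydrogen and the allyl chain. The chain is attached through C11 now, and its double bond lies between C1 and C9. It has swapped ends.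

B: Then list the bonds.

A: C2-C11 forms and O5-C1 breaks. C3-O5 rises to a double bond, and so does C1-C9, while C9-C11 drops to a single bond. Inside the ring, C2-C3 and C2-C10 drop to single bonds and C10-C4 rises to a double bond. The pentafluorophenyl ring appears nowhere on this list.

A: As drawn, from left to right, this step is a Claisen-type [3,3]-sigmatropic rearrangement of an allyl vinyl or allyl aryl ether, sulfide or amine.

B: That leaves the open questions. Where on the path does the transition state lie? Do C2-C11 and O5-C1 change together, or one after the other? How high is the barrier?

A: We can walk the path and see. For the energies, the level is B3LYP-D3(BJ)/def2-SVP in the gas phase and the energies are given in electronic energy, unless something else is named; a barrier is counted from the minimum at the reactant end of the path. For the bonds, by bond order is meant the Wiberg bond order in the IAO basis.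

B: Then watch the two bonds that carry the change. How long are C2-C11 and O5-C1 near the start of the stretch in which the bonds change, and what energy goes with that point?

A: In the calculation, 4% into the stretch of the path in which the bonds change, the electronic energy at B3LYP-D3(BJ)/def2-SVP in the gas phase stands at 16.4 kcal/mol above the minimum at the reactant end of the path; C2-C11 is 2.69 Å long (bond order 0.03), O5-C1 is 1.55 Å long (0.84).

B: Now go to the saddle point and look at the same pair. What does the ring of reacting atoms look like there?

A: At the transition state six of the labelled atoms form a ring, in a boat shape, and a bond that changes lies outside it. The transition state comes at 55% of the stretch of the path in which the bonds change, and judged by how far the bond changes have come, the transition state is central. At that point, 55% into the stretch of the path in which the bonds change, the electronic energy at B3LYP-D3(BJ)/def2-SVP in the gas phase stands at 37.7 kcal/mol above the minimum at the reactant end of the path; C2-C11 is 2.26 Å long (bond order 0.35), O5-C1 is 2.22 Å long (0.24). At 55% of that stretch the path is not yet at its end: the energy there lies 26.4 kcal/mol above the minimum at the product end of the path. The step carries a reaction energy of 11.3 kcal/mol in electronic energy between the minima at the two ends of the path at B3LYP-D3(BJ)/def2-SVP in the gas phase.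

B: How high is the climb, then?

A: The climb comes out as a barrier of 37.7 kcal/mol in electronic energy above the minimum at the reactant end of the path at B3LYP-D3(BJ)/def2-SVP in the gas phase. Beside it stands a barrier of 44.6 kcal/mol in electronic energy above the minimum at the reactant end of the path at ωB97M-V/def2-TZVP//B3LYP-D3(BJ)/def2-SVP in the gas phase.

B: What about the sequence of the two bonds? Can it be read along the whole path?

A: Yes. Along the path C2-C11 lags behind O5-C1. Each bond has its own midpoint: O5-C1 reaches half of its change at 36% of the stretch of the path in which the bonds change, and C2-C11 reaches half of its change at 65% of that stretch. As for the overall form of the change, along the path the bonds change in one stage.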